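Which bonds have to be made and broken in `CN(C)C(=O)[C@@:5](C)([CH3:7])[Se@@:4](C)=[O:9]>>CN(C)C(=O)[C:5](C)=[CH2:7].C[Se:4][OH:9]`? Read the two sides against each other and you find one new bond and two lost ones: H7-O9 forms, H7-C7 breaks and C5-Se4 breaks. Further changes stand beside these three: C7-C5 rises to a double bond and Se4-O9 drops to a single bond. The step drawn here, read from left to right, is a selenoxide syn elimination.

Now walk through the reactant, `CN(C)C(=O)[C@@:5](C)([CH3:7])[Se@@:4](C)=[O:9]`. Where is the selenium? Se4 carries three groups: a methyl group, O9 and the carbon C5. And what sits on C5? Four groups in all: Se4, the methyl carbon C7, a further methyl group without a label, and the carbonyl carbon of a dimethylamide group. C5 has no hydrogen of its own. C7 carries three hydrogens, and H7 is one of them.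

One molecule goes in and two come out, so let us take the products in turn. What becomes of the selenium end? O9 takes H7 from C7, and Se4 parts from C5, keeping O9 and its methyl group. That gives the small product `C[Se:4][OH:9]`, where a chain runs from the methyl carbon through Se4 and O9 to H7. Se4 now has two neighbours, and O9 carries the former H7.

And the carbon end? That is the other product, `[CH2:7]=[C:5](C)C(=O)N(C)C`. C7 has lost H7 and is now a methylene end with two hydrogens. C5 has lost Se4 and keeps its methyl group and the dimethylamide group. You can read the outcome straight off the drawing: C7-C5 is the double bond, and the carbonyl carbon of the amide stays joined directly to C5, next to that double bond.

You now know both ends of the path. What remains to ask concerns the stretch between them: where on it does the saddle point lie, and where does that place this step among its like?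

At B3LYP-D3(BJ)/def2-SVP in the gas phase: electronic energies, counted from the minimum at the reactant end of the path; a bond's progress is the share made of its change in Wiberg bond order between the path's two ends. The barrier comes to 14.3 kcal/mol, the reaction energy to -15.6 kcal/mol. At the saddle point H7-O9 measures 1.27 Å (bond order 0.41), H7-C7 measures 1.33 Å (bond order 0.48) and C5-Se4 measures 2.49 Å (bond order 0.44). At the saddle point the three forming and breaking bonds have come 47% of their way on the mean; its class, 35 steps computed alike, has a median of 46%, with eight of ten from 44% to 48%: this step lies at the upper edge of that span, within a point of its end. Up to a reaction energy of -6.7 kcal/mol, their median, these steps make up the more downhill half, with saddle points at a median of 46%; the other half at 47%: within a point of each other: in this class the two halves do not part; this step is of the more downhill half. Taken class by class, 116 classes computed alike: the classes' saddle points lie at a median of 27% in the third with the most downhill median reaction energies (-107.7 kcal/mol to -31.9 kcal/mol), 40% in the middle third, 51% in the third at the uphill end (-6.0 kcal/mol to +37.8 kcal/mol); this step's class, at -6.7 kcal/mol, belongs to the middle third; for related steps textbooks know this direction, the more downhill the earlier the saddle point, as the Hammond postulate. In this step's class the bonds have come within 2 points of the class's median in eight of ten or more of the steps: so much to allow for on a next step of the class. This step's barrier is better taken from ωB97M-V/def2-TZVP, which on the same geometries gives 21.7 kcal/mol.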